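`C[C:9]#[N+:7][CH-:6]/[C:4](C)=[C:10](/c1c(F)c(F)c(F)c(F)c1F)[CH3:1]`

Look at what sits on the reacting atoms: C9 carries a methyl group, while C1 is itself a methyl carbon, attached to C10, and C10 also bears a pentafluorophenyl ring with five fluorine atoms. Here is the reaction as drawn: `C[C:9]#[N+:7][CH-:6]/[C:4](C)=[C:10](/c1c(F)c(F)c(F)c(F)c1F)[CH3:1]>>C/[CH:9]=[N:7]/[CH:6]=[C:4](/C)[C:10](c1c(F)c(F)c(F)c(F)c1F)=[CH2:1]`.

The step drawn here, read from left to right, is a [1,6] shift of hydrogen from a methyl group, cis to the dipole on the far carbon of the vinyl group, to the nitrile carbon of a C-vinyl nitrile ylide, giving a 2-azatriene.

What exactly is the molecule on the left? It is an open chain running C9, N7, C6, C4, C10, C1, with a further methyl group on C9 and another on C4. N7 carries a formal positive charge. C6, which bears one hydrogen, carries a formal negative charge. A triple bond links C9 to N7, and a double bond links C4 to C10.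

And the molecule on the right? It has no formal charge on any atom, and its chain has three double bonds, each separated from the next by one single bond. One end of that chain is a methylene group at C1, and the other is a carbon, C9, that holds one hydrogen and one methyl group.

Which bonds are new, and which are gone? H1-C9 forms and H1-C1 breaks, as H1 passes from C1 to C9. C1-C10 rises to a double bond, C4-C6 rises to a double bond, and C10-C4 drops to a single bond. What becomes of the triple bond at C9? On the product side it is a double bond to nitrogen.

The geometries come from B3LYP-D3(BJ)/def2-SVP and stay the same at both levels; by reaction energy is meant the difference between the reactant and the product, each at its lowest located minimum; electronic energies in the gas phase are used throughout.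

This step's reaction energy reads -21.2 kcal/mol at B3LYP-D3(BJ)/def2-SVP and -26.5 kcal/mol at ωB97M-V/def2-TZVP; that is a shift of -5.3 kcal/mol.

For this class (166 counted steps), the median shift is -4.0 kcal/mol and eight of ten fall between -5.5 kcal/mol and -2.6 kcal/mol; this step, one of those counted, lies inside that span.

Given a further step of the class, take 4.0 kcal/mol off the value at B3LYP-D3(BJ)/def2-SVP, and the result estimates that step's reaction energy at ωB97M-V/def2-TZVP, give or take 1.5 kcal/mol (how far that span reaches from its median); such a margin covers the move from one level to the other and says nothing of the error left at the second.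

Applied to this step, the rule turns -21.2 kcal/mol into -25.2 kcal/mol (less 4.0 kcal/mol), against -26.5 kcal/mol at ωB97M-V/def2-TZVP; the difference, 1.3 kcal/mol, is inside the margin; without the median shift the two values lie 5.3 kcal/mol apart.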